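The forecaster saw what anyone sees on the page, the reaction as drawn: `C[N-:7][N+:5]#[C:9]C(F)(F)F.COC(OC)[C:4]#[CH:8]>>COC(OC)[c:4]1[n:7](C)[n:5][c:9](C(F)(F)F)[cH:8]1`. What stayed hidden from it was every number of the calculation, energies and lengths alike. The step drawn here, read from left to right, is a 1,3-dipolar cycloaddition of a nitrile imine to an alkyne. Partner A is `C[N-:7][N+:5]#[C:9]C(F)(F)F`, which bears N5, N7 and C9, and partner B is `[CH:8]#[C:4]C(OC)OC`, which bears C4 and C8.

What can be read off the page? In partner A, C9 and N5 are joined by a triple bond, N5 bears the formal positive charge and N7 the formal negative one. C9 carries the trifluoromethyl group and N7 a methyl group. In partner B, C4 and C8 are joined by a triple bond, C4 carries the dimethoxymethyl group and C8 a hydrogen. Two new bonds must form, C9-C8 and N7-C4, and they close a five-membered ring.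

What has to be known beyond that? Three things: how high the climb is, how long the forming bonds are at the saddle point, and where on the path that saddle point stands.

The forecaster reasoned that a nitrile imine should react readily and that a terminal alkyne should be a decent partner. The forecaster argued that the trifluoromethyl group on C9 should add to that reactivity. The forecaster expected a cost at the end where C4 would meet N7, each with its substituent. The forecaster expected some complexation energy to be lost on the way up as well. From these items the forecaster inferred one figure for the climb above the complex of the two partners. The same cost was expected to keep N7-C4 the longer of the two forming bonds at the saddle point. The forecaster pictured both forming bonds as still long there and guessed one length for each. The forecaster reasoned that so strongly exothermic a step should have an early transition state, close to the separated partners.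

Now to the calculation. For all that comes next, unless something else is named, barriers are counted from the complex of the two partners and given in electronic energy, in the gas phase, at ωB97M-V/def2-TZVP//B3LYP-D3(BJ)/def2-SVP. How many stages does the path have? The path has a single stage. How much energy does the closure release? The calculation assigns the step a reaction energy of -117.3 kcal/mol at ωB97M-V/def2-TZVP//B3LYP-D3(BJ)/def2-SVP in the gas phase, in electronic energy, between the minima at the two ends of the path. And how high is the climb to the saddle point? Computed, the step carries a barrier of 10.0 kcal/mol at ωB97M-V/def2-TZVP//B3LYP-D3(BJ)/def2-SVP in the gas phase, in electronic energy, above the complex of the two partners. The blind forecast of 12.5 kcal/mol for the barrier in electronic energy above the complex of the two partners at ωB97M-V/def2-TZVP//B3LYP-D3(BJ)/def2-SVP in the gas phase came out 2.5 kcal/mol too high.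

What does it cost to bend each partner into its shape at the saddle point? The electronic distortion energy of partner B at B3LYP-D3(BJ)/def2-SVP in the gas phase, 4.2 kcal/mol, is smaller than that of partner A, 9.3 kcal/mol. What do the two bent partners offer each other? They meet with an electronic interaction energy of -13.7 kcal/mol between the two distorted partners at the transition state at B3LYP-D3(BJ)/def2-SVP in the gas phase. Which pairing of frontier orbitals stands closer in energy? The gap from the HOMO of partner A to the LUMO of partner B at B3LYP-D3(BJ)/def2-SVP, 7.7 eV, is larger than the gap from the HOMO of partner B to the LUMO of partner A at B3LYP-D3(BJ)/def2-SVP, 6.0 eV.

Next, the geometry. The optimised saddle point has C9-C8 measuring 2.31 Å at the transition state. The forecast of 2.20 Å for C9-C8 came out 0.11 Å too short, which counts as a hit. At the nitrogen end the same structure has N7-C4 measuring 2.52 Å. The forecast of 2.55 Å for N7-C4 came out 0.03 Å too long, which counts as a hit. For scale, the ring ends up with C9-C8 measuring 1.41 Å at the product end of the path and N7-C4 measuring 1.37 Å.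

Lengths alone leave open how much bonding is present at the saddle point, so what do the bond orders say? The bond orders are of Wiberg's kind, in the IAO basis and the charges are IAO charges, at B3LYP-D3(BJ)/def2-SVP. The new contacts stand at a bond order of 0.22 for C9-C8 at the transition state and a bond order of 0.15 for N7-C4. The bonds that the partners bring along keep a bond order of 1.57 for N5-N7, a bond order of 1.99 for C9-N5 and a bond order of 2.67 for C8-C4. And how much of the road to the product is covered? C9-C8 has covered 16% of the way to its product bond order at the transition state, and N7-C4 has covered 12% of the way to its product bond order. The two forming bonds have made 14% of their change in bond order on average. The blind forecast that the transition state would be early holds: the saddle point is early.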